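`[CoH:5]<-1(<-[C-]#[O+])(<-[C-:1]#[O+])(<-[C-]#[O+])<-[CH2:2]=[CH:3]1[C@]1(CO)S[C@H](C=C1)n1cc(C)c(=O)[nH]c1=O`

My organic partner is a five-membered sulfur ring, and it sits on Co5 through its vinyl group. One ring carbon next to sulfur carries a thymine base. The other ring carbon next to sulfur carries a hydroxymethyl group and the vinyl group. The ring keeps its own carbon-carbon double bond, and that one stays off the metal. Here is the step: `[CoH:5]<-1(<-[C-]#[O+])(<-[C-:1]#[O+])(<-[C-]#[O+])<-[CH2:2]=[CH:3]1[C@]1(CO)S[C@H](C=C1)n1cc(C)c(=O)[nH]c1=O>>[Co:5](<-[C-:1]#[O+])(<-[C-]#[O+])(<-[C-]#[O+])[CH2:2][CH2:3][C@@]1(S[C@H](C=C1)n1cc(c([nH]c1=O)=O)C)CO`. C2 is the outer vinyl carbon and C3 the inner one, bonded to the ring, and both sit side-on on Co5. The step is a hydride shift from cobalt to the inner carbon of a bound alkene. What else sits on the metal? H5 does, and so do the carbonyls. At the start Co5 holds three carbon monoxide ligands. On Co5, C1 starts opposite H5, and at the end it stands beside H5. The alkene starts lined up with the bond from Co5 to H5. Which contacts change? C3-H5 forms while Co5-H5 and Co5-C3 turn into an agostic contact. At the end H5 and C3 are held by Co5 in an agostic contact, which the drawing omits. In the end drawing C2 sits on Co5 as an alkyl carbon, and the carbonyls stay on the metal. OrbMol v2 (a neural network potential) produced coordinates and energies; OrbMol v2 aims to copy ωB97M-V/def2-TZVPD, and a small network taught at that level on like steps corrected both geometries and energies. I take up the forecast first.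

The forecaster was given the structures, the type of step, the method and a remark on the start, but no number. The forecaster reasoned that the strongly back-bonding carbonyls left H5 fairly mobile and Co5 electron-poor enough to pull on the alkene. It judged that the alkene already lay beside the hydrogen, so little reorganisation was needed before the transfer. It expected C1 to hold on more tightly as the hydride-like donor moved away. It expected a low barrier, since on a first-row metal the spherical orbital of H5 could bond to Co5 and C3 at once. It judged that the penalty of moving the bulky ring substituent at C3 was roughly cancelled by strain in a weakly held alkene end. It expected a compact saddle of Co5, H5 and C3, with the hydrogen still close to the metal. It reasoned that the step ran mildly downhill to an electron-short alkyl, whose open site a weak agostic contact partly filled.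

Now I open the calculation. Energy comes first. Energies are gas-phase electronic energy, counted from the starting minimum. The step crosses a 1.4 kcal/mol barrier. The path started from a single starting conformer. For the barrier the forecast was 7.0 kcal/mol, 5.6 kcal/mol too high. Counted from the start, the final form is 5.6 kcal/mol lower. The guess for the end minus the start, -4.0 kcal/mol, was 1.6 kcal/mol too high. The alkyl form faces a return barrier of 7.0 kcal/mol. In one direction, forward or back, the barrier lies near the error of the method. Zero-point energy is missing from the electronic energies, while a hydrogen moves in this step.

Now the geometry. I follow H5 first. C3-H5 runs from 1.64 Å at the transition state to 1.17 Å at the end. For C3-H5 at the transition state the forecast was 1.62 Å, 0.02 Å too short. Then I look at the metal side of the same atom. At the transition state Co5-H5 comes to 1.50 Å; it is 1.48 Å at the start and 1.75 Å at the end. The guess for Co5-H5 at the saddle, 1.55 Å, proved 0.05 Å too long. Then come the vinyl carbons. At the start Co5-C3 is 2.24 Å, at the saddle point 2.14 Å, at the end 2.23 Å. At the transition state Co5-C2 is 2.08 Å, at the end 1.97 Å. At the transition state C3-C2 measures 1.40 Å; it is 1.36 Å at the start and 1.50 Å at the end. Two angles finish my reading. At the transition state the angle C2-Co5-H5 comes to 88°, and at the saddle point the angle Co5-H5-C3 comes to 86°.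

I finish with the edges of this work. The complex was treated as a singlet throughout. Only this step of the cycle was calculated. No other reactive group of the molecule was examined. Forms with the ligands rearranged were not computed. Which carbon ends on cobalt was set by the drawing and not found by the calculation.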